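The bonds to make and break are all in the drawing on the board, `C[CH2:6][OH:4].COC[C:8](C(C)C)=[O:1]>>C[CH:6]=[O:4].COC[C@@H:8](C(C)C)[OH:1]`: H6-C8 and H4-O1 form, H6-C6 and O4-H4 break. Let us read it slowly. In the alcohol `C[CH2:6][OH:4]`, C6 carries H6 and the oxygen O4, and O4 carries H4. In the ketone `COC[C:8](=[O:1])C(C)C`, C8 is the carbonyl carbon, double-bonded to O1. H6 has to pass from C6 to C8, and H4 from O4 to O1. C6-O4 rises to a double bond and C8-O1 drops to a single bond, which leaves us with `CC=O` and `COC[C@H](O)C(C)C`.

The step drawn here, read from left to right, is an uncatalysed transfer of two hydrogens from an alcohol to a carbonyl group.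

We have one set of structures to work with: the saddle point and the minima on both sides were optimised at B3LYP-D3(BJ)/def2-SVP, and every other level is a single point on those geometries. So we put two questions on the board. How high is the barrier at each level, and what does the reaction energy come to at each? One convention before we write anything down: what follows is electronic energy at B3LYP-D3(BJ)/def2-SVP in the gas phase, with each barrier counted from the separated molecules, wherever nothing else is named.

For the level of the geometries, the calculation gives a barrier of 19.6 kcal/mol in electronic energy above the separated molecules at B3LYP-D3(BJ)/def2-SVP in the gas phase. Beside it we write a reaction energy of 0.2 kcal/mol in electronic energy between the separate, relaxed molecules of the two sides at B3LYP-D3(BJ)/def2-SVP in the gas phase.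

Now we strike out the dispersion term and look at B3LYP/def2-SVP. Here we find a barrier of 25.7 kcal/mol in electronic energy above the separated molecules at B3LYP/def2-SVP//B3LYP-D3(BJ)/def2-SVP in the gas phase. The second entry in this row is a reaction energy of 0.9 kcal/mol in electronic energy between the separate, relaxed molecules of the two sides at B3LYP/def2-SVP//B3LYP-D3(BJ)/def2-SVP in the gas phase. What does the term itself contribute? At B3LYP-D3(BJ)/def2-SVP, in electronic energy, the D3(BJ) dispersion term lowers the barrier, counted from the separated molecules, by 6.1 kcal/mol.

Let us keep the basis set and change the functional, which brings us to ωB97X-D/def2-SVP. This row opens with a barrier of 23.0 kcal/mol in electronic energy above the separated molecules at ωB97X-D/def2-SVP//B3LYP-D3(BJ)/def2-SVP in the gas phase. Next to it stands a reaction energy of 0.3 kcal/mol in electronic energy between the separate, relaxed molecules of the two sides at ωB97X-D/def2-SVP//B3LYP-D3(BJ)/def2-SVP in the gas phase. We note the shift as well: going from B3LYP-D3(BJ)/def2-SVP to ωB97X-D/def2-SVP//B3LYP-D3(BJ)/def2-SVP, in electronic energy in the gas phase, raises the barrier, counted from the separated molecules, by 3.4 kcal/mol.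

Then comes M06-2X/6-31G(d), a new functional and a new basis set at once. We write a barrier of 25.9 kcal/mol in electronic energy above the separated molecules at M06-2X/6-31G(d)//B3LYP-D3(BJ)/def2-SVP in the gas phase, and in the next column a reaction energy of 0.1 kcal/mol in electronic energy between the separate, relaxed molecules of the two sides at M06-2X/6-31G(d)//B3LYP-D3(BJ)/def2-SVP in the gas phase. Against our starting row, going from B3LYP-D3(BJ)/def2-SVP to M06-2X/6-31G(d)//B3LYP-D3(BJ)/def2-SVP, in electronic energy in the gas phase, raises the barrier, counted from the separated molecules, by 6.3 kcal/mol.

Keeping that functional, we change the basis set once more. The calculation now has a barrier of 27.4 kcal/mol in electronic energy above the separated molecules at M06-2X/6-311+G(d,p)//B3LYP-D3(BJ)/def2-SVP in the gas phase. The row continues with a reaction energy of 0.3 kcal/mol in electronic energy between the separate, relaxed molecules of the two sides at M06-2X/6-311+G(d,p)//B3LYP-D3(BJ)/def2-SVP in the gas phase. And against the starting row once more, going from B3LYP-D3(BJ)/def2-SVP to M06-2X/6-311+G(d,p)//B3LYP-D3(BJ)/def2-SVP, in electronic energy in the gas phase, raises the barrier, counted from the separated molecules, by 7.8 kcal/mol.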